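In `C1COC([C:6]#[N+:2][S-:9])O1.Clc1cccc([C:8]#[N:4])c1>>Clc1cccc(-[c:8]2[s:9][n:2][c:6](C3OCCO3)[n:4]2)c1`, two bonds have to be made, C6-N4 and S9-C8. The bonds C6-N2 and N4-C8, each a triple bond on the left, stand inside the new ring on the right. The step drawn here, read from left to right, is a 1,3-dipolar cycloaddition of a nitrile sulfide to a cyano group. Partner A is `[S-:9][N+:2]#[C:6]C1OCCO1`, which bears N2, C6 and S9, and partner B is `[N:4]#[C:8]c1cccc(Cl)c1`, which bears N4 and C8.

In partner A, N2 links C6 to S9; it carries the formal positive charge and S9 the formal negative one, while C6 bears a dioxolane ring. In partner B, C8 joins N4 to a chlorophenyl ring, whose chlorine stands meta to the cyano group. The new ring runs S9, N2, C6, N4, C8 and back to S9.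

The drawing leaves several matters open. Which of the two new bonds has come further at the transition state? Where does that structure lie between the two ends of the path? Which partner gives electrons to the other? How high is the barrier, and where does the step end?

By bond order is meant the Wiberg bond order in the IAO basis, by charge the IAO charge, at B3LYP-D3(BJ)/def2-SVP. The optimised saddle point has C6-N4 at 2.10 Å and S9-C8 at 2.66 Å at the transition state. For comparison, the path ends with C6-N4 at 1.37 Å at the product end of the path and S9-C8 at 1.75 Å. Back at the saddle point, the calculation places a bond order of 0.28 for C6-N4 at the transition state and a bond order of 0.24 for S9-C8. The bonds drawn triple on the left show a bond order of 2.24 for C6-N2 and a bond order of 2.56 for N4-C8. The two forming bonds have made 21% of their change in bond order on average, and C6-N4 and S9-C8 are about equally far along at the transition state. The saddle point is early, and along the path the bonds change in one stage.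

Turning to the electrons, the gap from the HOMO of partner B to the LUMO of partner A at B3LYP-D3(BJ)/def2-SVP, 6.7 eV, is larger than the gap from the HOMO of partner A to the LUMO of partner B at B3LYP-D3(BJ)/def2-SVP, 4.1 eV, and partner A has given up 0.07 e of charge at the transition state.

What remains is the height of the step. Unless the sentence names something else, read every energy as electronic energy at ωB97M-V/def2-TZVP on geometries from B3LYP-D3(BJ)/def2-SVP in the gas phase and every barrier as measured from the complex of the two partners. How much does that height depend on the functional? With the saddle point and the minima on both sides kept as optimised at B3LYP-D3(BJ)/def2-SVP, the barrier in electronic energy above the complex of the two partners in the gas phase comes to 11.6 kcal/mol at B3LYP-D3(BJ)/def2-SVP, 10.5 kcal/mol at PBE0-D3(BJ)/def2-SVP, 11.4 kcal/mol at PBE0-D3(BJ)/def2-TZVP, 15.9 kcal/mol at ωB97X-D/def2-TZVP and 13.9 kcal/mol at ωB97M-V/def2-TZVP.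

What does a surrounding medium do to the barrier? Going from the gas phase to the SMD (solvation model based on density) continuum model of acetonitrile at B3LYP-D3(BJ)/def2-SVP, in electronic energy, raises the barrier, counted from the separated molecules, by 5.9 kcal/mol. Alongside that, going from the gas phase to the SMD (solvation model based on density) continuum model of toluene at B3LYP-D3(BJ)/def2-SVP, in electronic energy, raises the barrier, counted from the separated molecules, by 3.3 kcal/mol.

Where does the step end? The path closes with a reaction energy that comes to -53.5 kcal/mol in electronic energy between the minima at the two ends of the path at ωB97M-V/def2-TZVP//B3LYP-D3(BJ)/def2-SVP in the gas phase.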